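On seeing `[H]/N=[C:2](\[CH:7]=C)[CH2:8][C:9](=O)CN`, the forecaster pictured a single fragmentation in which C2, C7, C9 and C8 close up into one small ring. The drawn structures fix what has to happen. C2 is the imine carbon and carries the vinyl carbon C7 and the methylene carbon C8. C8 in turn is joined to the carbonyl carbon C9, which bears the aminomethyl group on its other side. In the step C9-C7 forms, C8-C9 breaks and C2-C7 breaks. The products are `N=[C:2]=[CH2:8]`, which keeps the nitrogen with C2 and C8, and `C=[CH:7][C:9](=O)CN`, in which the vinyl group sits on the carbonyl carbon.

The forecaster reasoned that a group transfer through so small a ring would be electronically unfavourable, since the orbitals at the migrating carbon should overlap poorly. It reasoned that the carbonyl oxygen could give no relief, since that atom was thought to lie outside the ring of reacting atoms. The aminomethyl group was expected to be a spectator. The forecaster concluded that the barrier should be high. For the geometry, the forecaster pictured C8-C9 as considerably stretched but not gone at the saddle point. The new contact C9-C7 was expected to be somewhat longer still, since the vinyl carbon should arrive as the acyl fragment departs. With both bonds pictured as partly made and partly broken, the forecaster judged that the transition state would be central.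

The geometry comes first. In the reactant minimum the optimised structure has C8-C9 at 1.52 Å at the reactant end of the path and C2-C7 at 1.48 Å. The saddle point, a ring of four reacting atoms with a single imaginary frequency of 677i cm-1, has C9-C7 at 1.72 Å at the transition state. The forecast of 2.20 Å for C9-C7 came out 0.48 Å too long. The bond between the methylene carbon and the carbonyl carbon appears there as C8-C9 at 1.64 Å. For this distance, the forecast of 2.15 Å for C8-C9 came out 0.51 Å too long. The third bond of the ring is found as C2-C7 at 2.13 Å, and of the stretching of the three forming and breaking bonds in the imaginary mode, C2-C7 makes up 59%.

How far has each bond come? Here bond orders are Wiberg bond orders in the IAO basis and charges are IAO charges, at B3LYP-D3(BJ)/def2-SVP. By that count C9-C7 has covered 67% of the way to its product bond order at the transition state, and C2-C7 has covered 75% of the way to its product bond order. In contrast, C8-C9 has covered 21% of the way to its product bond order. As for the sequence, along the path C2-C7 changes before C8-C9, and the path has a single stage. Over the set, the three forming and breaking bonds have made 54% of their change in bond order on average at the transition state. On the position of the saddle point, the blind forecast that the transition state would be central holds: this is a central transition state.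

The energy remains. For it, the level is ωB97M-V/def2-TZVP//B3LYP-D3(BJ)/def2-SVP in the gas phase and the energies are given in electronic energy, unless something else is named; a barrier is counted from the minimum at the reactant end of the path. The fragmentation has a reaction energy in electronic energy between the minima at the two ends of the path at ωB97M-V/def2-TZVP//B3LYP-D3(BJ)/def2-SVP in the gas phase that comes to 30.7 kcal/mol. The climb to the four-membered saddle point is a barrier in electronic energy above the minimum at the reactant end of the path at ωB97M-V/def2-TZVP//B3LYP-D3(BJ)/def2-SVP in the gas phase that comes to 89.2 kcal/mol. The blind forecast of 68.0 kcal/mol for the barrier in electronic energy above the minimum at the reactant end of the path at ωB97M-V/def2-TZVP//B3LYP-D3(BJ)/def2-SVP in the gas phase came out 21.2 kcal/mol too low.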